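Bonds to settle in `C[Si](C)(C)[CH2:7][c:2]1[n:1][o:3][c:9](=O)[o:5]1>>C[Si](C)(C)[CH2:7][N:1]=[C:2]=[O:5].O=[C:9]=[O:3]`: the one bond to make is C7-N1, and the three to break are C7-C2, N1-O3 and C9-O5. As drawn, from left to right, this step is a loss of carbon dioxide from a dioxazolone to an isocyanate (the Lossen type).

The reactant is a neutral five-membered heterocycle with one side chain. Going round the ring by label: C2, N1, O3, C9, O5, and back to C2. N1 and O3 are bonded directly to each other, and C2 is drawn with a double bond to N1. C9 sits between O3 and O5 and bears a carbonyl oxygen outside the ring; that carbon-oxygen double bond is drawn unchanged on both sides of the arrow. C2 bears the side chain, a methylene carbon, C7, with a trimethylsilyl group on it. The silicon stays on C7 on both sides of the arrow, with its three methyl groups. C7 is the carbon that changes partner: on the left it is bonded to C2, on the right to N1. Neither N1 nor C2 bears a hydrogen on either side.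

Two molecules come out of the one ring. In the isocyanate, N1 bears C7 and C2-O5 rises to a double bond, leaving C2 with N1 and O5 as its two neighbours. In carbon dioxide, O3-C9 rises to a double bond beside the carbonyl oxygen that C9 already had. Neither product has a ring.

Electronic energies in the gas phase, barriers from the reactant at its lowest located minimum; both levels on geometries from B3LYP-D3(BJ)/def2-SVP. This step's barrier is 38.1 kcal/mol at B3LYP-D3(BJ)/def2-SVP and 34.9 kcal/mol at B3LYP-D3(BJ)/def2-TZVP: it moves by -3.2 kcal/mol. For that change the class's median is -4.0 kcal/mol over 213 steps computed alike; eight of ten lie between -4.5 kcal/mol and -3.1 kcal/mol; this step lies inside that span. For a next step of this class computed alike: add the class's median to the barrier at B3LYP-D3(BJ)/def2-SVP and allow for 0.9 kcal/mol: in eight of ten or more of these steps the sum lay that near the barrier at B3LYP-D3(BJ)/def2-TZVP. This step's own sum, 34.1 kcal/mol, misses its barrier at B3LYP-D3(BJ)/def2-TZVP by 0.8 kcal/mol: within the allowance; without the median added the miss is 3.2 kcal/mol; this step is one of the 213 steps counted.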